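Every substituent in `N[C:8](O)([OH:1])[C:7](O)(O)[NH:4]O>>N[C@@:8](O)([NH:4]O)[C:7](O)(O)[OH:1]` sits on one of two neighbouring carbons, C7 and C8. A carbon-nitrogen bond forms, a carbon-oxygen bond forms, a carbon-nitrogen bond breaks and a carbon-oxygen bond breaks: this pattern the step shares with the other members of its class, steps that start from one molecule, all from two public data sets, all recomputed at one level. The class takes in which changing bonds share an atom and leaves out all else in a structure; in size the members go up to 9 non-hydrogen atoms. In the starting molecule neither carbon bears a hydrogen, and each is bonded to three heteroatoms. C8 carries an amino group and two hydroxyl groups, one of them through the labelled oxygen O1. C7 carries two hydroxyl groups and N4, a nitrogen with one hydrogen and its own hydroxyl group. No carbon in this molecule is drawn with a configuration. The step swaps the O1 hydroxyl group and the N4 group between the two carbons. C8-O1 breaks and C7-N4 breaks, while C8-N4 forms and C7-O1 forms, all in the same step. At the saddle point C7, C8, O1 and N4 form a ring of four atoms. In the product `N[C@@:8](O)([NH:4]O)[C:7](O)(O)[OH:1]`, C7 bears three hydroxyl groups, and C8 bears an amino group, a hydroxyl group and N4. With C7 as its fourth partner, C8 now has four different substituents and is drawn as a stereocentre. The two barriers told here count from the minimum at the reactant end of the path; in this class one molecule passes through the saddle point; all at B3LYP-D3(BJ)/def2-SVP in the gas phase, the geometries and harmonic frequencies too. Zero-point energy is what a molecule's vibrations keep at absolute zero; a barrier takes in its change from starting point to saddle point. For this step the calculation gives 85.0 kcal/mol in electronic energy and 81.1 kcal/mol with zero-point energy: its correction is -3.9 kcal/mol. 104 steps counted for the class: a median correction of -4.0 kcal/mol, four in five between -4.6 kcal/mol and -2.8 kcal/mol; this step's correction lies inside that range. To estimate a further step of this class, take 4.0 kcal/mol off its electronic barrier and expect to be within 1.2 kcal/mol, as for at least four in five counted steps. For this step the median correction gives 81.0 kcal/mol, the computed barrier 81.1 kcal/mol: a gap of 0.1 kcal/mol, inside the margin.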